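`O=C/[CH:6]=[CH:8]/[CH2:9][SiH3:1]>>O=C[C@@H:6]([CH:8]=[CH2:9])[SiH3:1]`

`FC(F)(F)c1ccc(/[CH:6]=[CH:8]/[CH2:9][SiH3:1])cc1>>FC(F)(F)c1ccc([C@@H:6]([CH:8]=[CH2:9])[SiH3:1])cc1`

As drawn, from left to right, either reaction is a 1,3-silyl shift of an allylsilane.

Common to the formyl member and the 4-(trifluoromethyl)phenyl member is a three-carbon allyl chain, C6, C8 and C9, with a silyl group on its methylene end: Si1 stands on C9, and C6 and C8 are joined by a double bond. In both reactions Si1-C6 forms and Si1-C9 breaks, so the silyl group passes from one end of the chain to the other. As drawn, C8-C6 drops to a single bond and C9-C8 rises to a double bond. The one group that is changed sits on C6, the atom that gains the bond to silicon, and thus directly on a reacting atom. In the formyl member, C6 carries a formyl group, so the reactant is an aldehyde whose carbonyl carbon is bonded to C6. In the 4-(trifluoromethyl)phenyl member, C6 carries a benzene ring, and the trifluoromethyl group stands on the ring carbon para to C6. Each of these groups is drawn alike on both sides of the arrow. Each product has C6 bonded to Si1, one hydrogen, the changed group and C8, which makes C6 a stereocentre, and C9 is a terminal methylene carbon of a vinyl group.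

The barriers are given in electronic energy, in the gas phase; two barriers that lie 1.0 kcal/mol or less apart count as too close to call; for either member a barrier is the height above the reactant at its lowest located minimum; the geometries come from B3LYP-D3(BJ)/def2-SVP for both levels.

For the formyl member the barrier at M06-2X/def2-TZVP is 40.8 kcal/mol, for the 4-(trifluoromethyl)phenyl member it is 44.8 kcal/mol; the gap is 4.0 kcal/mol, and the lower barrier is the formyl member's.

At ωB97M-V/def2-TZVP one finds a barrier of 42.8 kcal/mol for the formyl member and of 46.8 kcal/mol for the 4-(trifluoromethyl)phenyl member; the formyl member's is the lower by 4.0 kcal/mol.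

The change from M06-2X/def2-TZVP to ωB97M-V/def2-TZVP moves the formyl member's barrier by +2.0 kcal/mol and the 4-(trifluoromethyl)phenyl member's by +2.0 kcal/mol; the gap, the 4-(trifluoromethyl)phenyl member's barrier less the formyl member's, stays at +4.0 kcal/mol: unchanged to the tenth.

With 245 pairs of 186 reactions of this class counted, the sizes of the moves have these medians: 1.4 kcal/mol for a barrier, 0.2 kcal/mol for a gap; for eight of ten gaps the move is 0.6 kcal/mol or less; of the 153 pairs whose gap is called at M06-2X/def2-TZVP, the order at ωB97M-V/def2-TZVP is the same in 140, the reverse in none and too close to call in 13; this pair is among those counted.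

As for a further pair of this class, the gap at ωB97M-V/def2-TZVP is estimated as the gap at M06-2X/def2-TZVP, plus or minus 0.6 kcal/mol in eight cases of ten; a barrier by itself moves by 1.4 kcal/mol in the median, at least twice as far as a gap (0.2 kcal/mol); what is counted is what the change of level does to a pair's gap, not the error of either level.

Worked on this pair: a move of 0.0 kcal/mol, within the allowance of 0.6 kcal/mol; and the order stands: the lower barrier is the formyl member's at M06-2X/def2-TZVP and at ωB97M-V/def2-TZVP.

How often such an estimate holds was counted on some computed cases of the class; for further cases it may hold less often.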